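`COC(=O)[CH:6]=[N+:1]=[N-:4].CS(=O)(=O)/[N:3]=[CH:8]/C`

We begin with the ring of five atoms in which the bonds change, C6, N1, N4, N3 and C8, and we write the step on the board: `COC(=O)[CH:6]=[N+:1]=[N-:4].CS(=O)(=O)/[N:3]=[CH:8]/C>>COC(=O)[C@@H:6]1[N:1]=[N:4][N:3](S(C)(=O)=O)[C@H:8]1C`. The step drawn here, read from left to right, is a 1,3-dipolar cycloaddition of a diazo compound to an imine.

Let us read the left side slowly. C6 carries the ester group and a hydrogen, and it is double-bonded to N1, which is double-bonded to the terminal N4. In the other molecule, N3 carries the sulfonyl group and is double-bonded to C8, which carries a methyl group and a hydrogen. Two bonds form, C6-C8 and N4-N3. C6-N1 drops to a single bond, and C8-N3 drops to a single bond.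

How high does this saddle point stand? And when we say "the barrier", which number do we mean? One saddle point carries several. The level is ωB97M-V/def2-TZVP//B3LYP-D3(BJ)/def2-SVP in the gas phase and the energies are given in electronic energy, unless something else is named; a barrier is counted from the separated molecules. The calculation gives the step a barrier of 12.5 kcal/mol in electronic energy above the separated molecules at ωB97M-V/def2-TZVP//B3LYP-D3(BJ)/def2-SVP in the gas phase.

Now we walk through the kinds of energy, one at a time. Zero-point energy enters next, and the step carries a barrier of 14.3 kcal/mol in electronic energy with zero-point energy above the separated molecules at ωB97M-V/def2-TZVP//B3LYP-D3(BJ)/def2-SVP in the gas phase. The enthalpy of activation is the enthalpy of the saddle point minus that of the separated molecules. For this step we write a barrier of 13.5 kcal/mol in enthalpy above the separated molecules at ωB97M-V/def2-TZVP//B3LYP-D3(BJ)/def2-SVP in the gas phase.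

The free energy is the next entry on the board, and here the saddle point stands at a barrier of 28.4 kcal/mol in free energy (harmonic, 1 atm) above the separated molecules at ωB97M-V/def2-TZVP//B3LYP-D3(BJ)/def2-SVP in the gas phase. Going from electronic energy to free energy (harmonic, 1 atm) at B3LYP-D3(BJ)/def2-SVP in the gas phase raises the barrier, counted from the separated molecules, by 15.9 kcal/mol. The low modes are the next thing we can treat differently. With the treatment after Grimme, the same saddle point has a barrier of 28.9 kcal/mol in free energy (low modes after Grimme, 1 atm) above the separated molecules at ωB97M-V/def2-TZVP//B3LYP-D3(BJ)/def2-SVP in the gas phase.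

Then comes the standard state. For the harmonic treatment, we reach a barrier of 26.5 kcal/mol in free energy (harmonic, 1 M) above the separated molecules at ωB97M-V/def2-TZVP//B3LYP-D3(BJ)/def2-SVP in the gas phase. For the treatment after Grimme, we reach a barrier of 27.1 kcal/mol in free energy (low modes after Grimme, 1 M) above the separated molecules at ωB97M-V/def2-TZVP//B3LYP-D3(BJ)/def2-SVP in the gas phase.

Where does the step lead? The path ends with a reaction energy in electronic energy between the minima at the two ends of the path at B3LYP-D3(BJ)/def2-SVP in the gas phase that comes to -0.2 kcal/mol. We also record a reaction energy in electronic energy between the minima at the two ends of the path at ωB97M-V/def2-TZVP//B3LYP-D3(BJ)/def2-SVP in the gas phase that comes to -6.8 kcal/mol.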